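I start with what the drawing tells me. The diene is `[CH2:7]=[CH:3][C:9](=[CH2:1])F`. Fluorine sits on C9, an inner carbon. C9 carries the methylene end C1 and is joined to C3, and C3 carries the other methylene end C7. The partner is `[CH2:6]=[C:8](Br)C(=O)OC`. Its C8 holds both the bromine and the methyl ester group. Its C6 is a plain methylene end.

Now the product, `COC(=O)[C@:8]1(Br)[CH2:6][CH2:7][CH:3]=[C:9](F)[CH2:1]1`. It is a six-membered carbocycle. I read the links off it. C7-C6 forms. C1-C8 forms. That makes two new bonds. C7-C3 drops to a single bond. C9-C1 drops to a single bond. C6-C8 drops to a single bond. C3-C9 rises to a double bond, with fluorine still on C9. C8 becomes a stereocentre that bears bromine, the ester group, C1 and C6.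

At the saddle point the reacting atoms form a ring of six atoms. The diene is s-cis there, and the approach is endo. I commit to that picture and move on to energies.

I fix the convention: unless something else is named, an energy here is an electronic energy at B3LYP-D3(BJ)/def2-SVP in the gas phase, and a barrier is counted from the separated molecules. The saddle point and the minima on both sides were optimised at that level, and every other level is a single point on those structures.

How high is the climb at the geometry's own level? I get a barrier of 10.7 kcal/mol in electronic energy above the separated molecules at B3LYP-D3(BJ)/def2-SVP in the gas phase. What does ring closure return? The computed answer is a reaction energy of -49.5 kcal/mol in electronic energy between the separate, relaxed molecules of the two sides at B3LYP-D3(BJ)/def2-SVP in the gas phase.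

Which number comes out when only the basis set is exchanged for another of like size? The single points yield a barrier of 10.5 kcal/mol in electronic energy above the separated molecules at B3LYP-D3(BJ)/6-31G(d)//B3LYP-D3(BJ)/def2-SVP in the gas phase. Set against B3LYP-D3(BJ)/def2-SVP, B3LYP-D3(BJ)/6-31G(d)//B3LYP-D3(BJ)/def2-SVP moves the barrier, counted from the separated molecules, by 0.2 kcal/mol, which counts as about the same, both in electronic energy in the gas phase. For the product side I note a reaction energy of -49.5 kcal/mol in electronic energy between the separate, relaxed molecules of the two sides at B3LYP-D3(BJ)/6-31G(d)//B3LYP-D3(BJ)/def2-SVP in the gas phase.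

Next the triple-zeta basis set. What is the barrier there? The calculation finds a barrier of 15.0 kcal/mol in electronic energy above the separated molecules at B3LYP-D3(BJ)/def2-TZVP//B3LYP-D3(BJ)/def2-SVP in the gas phase. Set against B3LYP-D3(BJ)/def2-SVP, B3LYP-D3(BJ)/def2-TZVP//B3LYP-D3(BJ)/def2-SVP raises the barrier, counted from the separated molecules, by 4.3 kcal/mol, both in electronic energy in the gas phase. Beside it stands a reaction energy of -41.8 kcal/mol in electronic energy between the separate, relaxed molecules of the two sides at B3LYP-D3(BJ)/def2-TZVP//B3LYP-D3(BJ)/def2-SVP in the gas phase.

One level remains, with another functional. What does it give? Here I have a barrier of 13.7 kcal/mol in electronic energy above the separated molecules at M06-2X/6-31G(d)//B3LYP-D3(BJ)/def2-SVP in the gas phase. Its companion is a reaction energy of -54.3 kcal/mol in electronic energy between the separate, relaxed molecules of the two sides at M06-2X/6-31G(d)//B3LYP-D3(BJ)/def2-SVP in the gas phase. Set against B3LYP-D3(BJ)/def2-SVP, M06-2X/6-31G(d)//B3LYP-D3(BJ)/def2-SVP raises the barrier, counted from the separated molecules, by 3.0 kcal/mol, both in electronic energy in the gas phase.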